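`C[N-:1][N+:6]#[C:9]C(F)(F)F.N#C/[CH:4]=[CH:3]\C#N`

A trifluoromethyl group sits on C9 and a methyl group on N1 of one molecule, and a cyano group sits on each of C3 and C4 of the other, in `C[N-:1][N+:6]#[C:9]C(F)(F)F.N#C/[CH:4]=[CH:3]\C#N>>C[N:1]1[N:6]=[C:9](C(F)(F)F)[C@@H:4](C#N)[C@H:3]1C#N`. As drawn, from left to right, this step is a 1,3-dipolar cycloaddition of a nitrile imine to an alkene. The left side holds two neutral molecules. In the one with the trifluoromethyl group, a chain of three heavy atoms runs from N1 through N6 to C9: N1 carries a formal negative charge, N6 a formal positive charge, and a triple bond joins N6 to C9. In the other molecule, a double bond joins C4 and C3, and the two cyano groups stand cis across it. The right side is one neutral molecule with a five-membered ring of N1, N6, C9, C4 and C3. Two bonds form: C9-C4 and N1-C3. C4-C3 drops to a single bond. No pair of atoms bonded on the left is separated on the right. The triple bond joining N6 and C9 in the reactant is drawn as a double bond in the ring, and neither nitrogen bears a formal charge in the product. The new bond at C9 joins the carbon bearing the trifluoromethyl group to a carbon bearing a cyano group, and the new bond at N1 joins the nitrogen bearing the methyl group to the other such carbon. C3 and C4 are drawn as stereocentres in the product, each with a defined configuration. In this class two molecules become one; the geometries, the harmonic frequencies and the energies all come from one level, B3LYP-D3(BJ)/def2-SVP in the gas phase; each reaction energy is the difference between the separate, relaxed molecules of the two sides: what the product side has, less what the reactant side has; 298.15 K, every species an ideal gas at 1 atm. A correction of +20.0 kcal/mol leads from this step's reaction energy of -59.8 kcal/mol in electronic energy to -39.8 kcal/mol in free energy. By itself the entropy term is +16.9 kcal/mol: of two molecules' translation and rotation only one molecule's is left in the product; beside the entropy term stands +3.1 kcal/mol of zero-point energy and thermal enthalpy. Taking every class together, over 22,021 computed steps in which two molecules become one, none larger than 28 non-hydrogen atoms, the median of the corrections is +18.1 kcal/mol and four in five fall between +16.1 kcal/mol and +19.7 kcal/mol; for a similar step of a class not counted here: add 18.1 kcal/mol to its electronic reaction energy; margin 2.0 kcal/mol. That count is mostly of cycloadditions, though, and a whole class of any kind can lie outside its margin, often at about 15 kcal/mol. For the 324 steps counted in this class alone the correction has a median of +19.0 kcal/mol and spans +18.1 kcal/mol to +20.4 kcal/mol in four cases of five; the step told here stands inside that range. Knowing the class sharpens the estimate: add 19.0 kcal/mol to the electronic reaction energy of a further step to reach the one in free energy, margin 1.4 kcal/mol, as far as that range reaches from the median; it is the correction's spread that the margin measures: how accurate the reaction energy is at this level is another matter. Worked on this step, the rule by the count of molecules gives -41.7 kcal/mol; computed: -39.8 kcal/mol; 1.9 kcal/mol apart, inside the count's margin of 2.0 kcal/mol. The class's rule yields -59.8 kcal/mol plus 19.0 kcal/mol, that is -40.8 kcal/mol, and leaves 1.0 kcal/mol to the computed -39.8 kcal/mol: inside the class's margin of 1.4 kcal/mol; here the class's rule comes nearer.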